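Note to self on this one. Start from the drawing of `CN(C)C(=O)[C@@H:5](C)[CH2:1][O:9][CH:7]=[O:3]`. C5 carries H5, a methyl group and the dimethylamide group. Its neighbour C1 is a methylene, and C1 is bonded to O9 of a formate group, in which C7 holds O3 as the carbonyl oxygen. The step as drawn: `CN(C)C(=O)[C@@H:5](C)[CH2:1][O:9][CH:7]=[O:3]>>CN(C)C(=O)[C:5](C)=[CH2:1].[O:9]=[CH:7][OH:3]`. The step drawn here, read from left to right, is an ester pyrolysis (syn elimination of an acid from a carboxylic or carbonic ester). Reading the two sides against each other: H5-O3 forms, H5-C5 breaks and C1-O9 breaks. C5-C1 rises to a double bond, O9-C7 rises to a double bond, and C7-O3 drops to a single bond. The reacting atoms H5, C5, C1, O9, C7 and O3 form a ring of six atoms at the transition state.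

From the structures alone, everything would pass over one saddle point with no intermediate. The forecaster reasoned that H5 would be mildly acidic next to the amide carbonyl and that this would help its transfer to O3. The forecaster thought that the amide carbonyl would also stabilise the forming double bond by conjugation. The forecaster judged that O3 would be somewhat less basic with no alkyl group on C7, and that this would work slightly against the transfer. On balance the barrier should come a little below that of a plain unactivated alkyl ester. The forecaster expected H5-C5 to change before C1-O9, which it pictured as the heavier and stiffer bond. With both changes substantially advanced and neither complete, the transition state should be central.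

How many stages does the path have? The blind forecast that the path would run in one stage holds: the path has a single stage.

Conventions for these notes. Unless something else is named, an energy here is an electronic energy at B3LYP-D3(BJ)/def2-SVP in the gas phase, and a barrier is counted from the minimum at the reactant end of the path. Bond orders are Wiberg bond orders in the IAO basis.

Where does the saddle point lie? The transition state comes at 64% of the stretch of the path in which the bonds change. The atoms to watch there are H5, C5, C1 and O9: at 64% of the stretch of the path in which the bonds change the electronic energy at B3LYP-D3(BJ)/def2-SVP in the gas phase is 48.8 kcal/mol above the minimum at the reactant end of the path, with H5-O3 at 1.31 Å (bond order 0.37), H5-C5 at 1.32 Å (0.45), C1-O9 at 2.01 Å (0.36). For its height, the climb comes out as a barrier of 53.1 kcal/mol in electronic energy above the minimum at the reactant end of the path at ωB97M-V/def2-TZVP//B3LYP-D3(BJ)/def2-SVP in the gas phase. The path's own figure is a barrier of 48.8 kcal/mol in electronic energy above the minimum at the reactant end of the path at B3LYP-D3(BJ)/def2-SVP in the gas phase. The blind forecast of 42.0 kcal/mol for the barrier in electronic energy above the minimum at the reactant end of the path at B3LYP-D3(BJ)/def2-SVP in the gas phase was 6.8 kcal/mol too low.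

How far have the bonds gone at this saddle point? The blind forecast that the transition state would be central holds: the three forming and breaking bonds have made 53% of their change in bond order at the transition state, on average: by that measure (under 40% early, over 60% late) it is central; where it lies on the way, in per cent of the stretch, is another measure.

Next, the sequence of the bonds. The blind forecast that H5-C5 would change before C1-O9 along the path stays open: the calculation does not settle it. Bond by bond, H5-C5 reaches half of its change at 63% of the stretch of the path in which the bonds change, C1-O9 reaches half of its change at 61% of that stretch, and H5-O3 reaches half of its change at 65% of that stretch.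

Beyond the saddle point, the labels to read are H5-O3, H5-C5 and C1-O9: at 96% of the stretch of the path in which the bonds change the electronic energy at B3LYP-D3(BJ)/def2-SVP in the gas phase is 30.3 kcal/mol above the minimum at the reactant end of the path, with H5-O3 at 0.99 Å (bond order 0.76), H5-C5 at 1.85 Å (0.07), C1-O9 at 2.26 Å (0.07). At 96% of that stretch the path is not yet at its end: the energy there lies 17.9 kcal/mol above the minimum at the product end of the path. The calculation gives a reaction energy of 12.4 kcal/mol in electronic energy between the minima at the two ends of the path at B3LYP-D3(BJ)/def2-SVP in the gas phase.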